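`Fc1ccc([N+:7]#[C-:8])cc1.CO[c:10]1[n:2][n:11][c:5](OC)[n:9][n:6]1`

Two methoxy groups sit on the ring carbons of the tetrazine, one on C10 and one on C5. These two carbons stand opposite each other in the six-membered ring, with N2 and N11 on one side and N6 and N9 on the other. The isocyanide ends in C8, and its nitrogen N7 carries a para-fluorophenyl group. The reaction as drawn is `Fc1ccc([N+:7]#[C-:8])cc1.CO[c:10]1[n:2][n:11][c:5](OC)[n:9][n:6]1>>CO[C@@:10]12/[C:8](=[N:7]\c3ccc(F)cc3)[C@@:5](OC)([N:11]=[N:2]1)[N:9]=[N:6]2`. As drawn, from left to right, this step is a [4+1] cycloaddition of an isocyanide to a 1,2,4,5-tetrazine. C8-C10 and C8-C5 form, so C8 becomes a one-carbon bridge between the old ring carbons. N6-N9 and N11-N2 each rises to a double bond, N7-C8 drops from a triple to a double bond, and C10-N6, C10-N2, N9-C5 and C5-N11 each drops to a single bond.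

The forecaster reasoned that the two methoxy groups would make the ring a weaker electrophile than a bare tetrazine. The forecaster argued that the fluorophenyl group would lower the donor ability of C8 a little. A barrier above those of the most activated tetrazines was expected. The forecaster judged that two new carbon-carbon bonds and a strong imine double bond would outweigh the lost stabilisation of the ring and the cost of the bicyclic cage, and that the step should run clearly downhill.

For the height of the climb, the level is ωB97M-V/def2-TZVP//B3LYP-D3(BJ)/def2-SVP in the gas phase, the energies are given in electronic energy and a barrier is counted from the separated molecules, unless something else is named. The calculation gives a barrier of 21.8 kcal/mol above the separated molecules, in electronic energy at ωB97M-V/def2-TZVP//B3LYP-D3(BJ)/def2-SVP in the gas phase. Concerning that figure, the blind forecast of 23.0 kcal/mol for the barrier in electronic energy above the separated molecules at ωB97M-V/def2-TZVP//B3LYP-D3(BJ)/def2-SVP in the gas phase proved 1.2 kcal/mol too high, which counts as a hit.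

The same saddle point can be counted from another zero. The minimum at the reactant end of the path, the complex of the two partners, is a starting point of its own. This second count yields a barrier of 28.3 kcal/mol above the complex of the two partners, in electronic energy at ωB97M-V/def2-TZVP//B3LYP-D3(BJ)/def2-SVP in the gas phase. The two zeros can also be compared directly. Counted from the complex of the two partners the barrier in electronic energy at B3LYP-D3(BJ)/def2-SVP in the gas phase is 9.2 kcal/mol higher than counted from the separated molecules. One caution: in a basis of this size each partner borrows the other's basis functions once the two are close, which lowers the complex and the transition state by a few kcal/mol against the separated molecules (basis-set superposition).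

The structures now stay fixed while the method changes. Next comes the comparison across levels: one set of structures, the saddle point and the minima on both sides as optimised at B3LYP-D3(BJ)/def2-SVP, gives a barrier in electronic energy above the separated molecules in the gas phase of 17.9 kcal/mol at B3LYP-D3(BJ)/def2-SVP, 22.5 kcal/mol at B3LYP/6-31G(d), 20.2 kcal/mol at M06-2X/6-311+G(d,p), 19.5 kcal/mol at ωB97X-D/def2-SVP and 21.8 kcal/mol at ωB97M-V/def2-TZVP. The shifts against the level of the geometry come one at a time. With B3LYP-D3(BJ)/def2-SVP as the reference, B3LYP/6-31G(d)//B3LYP-D3(BJ)/def2-SVP gives a barrier, counted from the separated molecules, that is 4.6 kcal/mol higher, in electronic energy in the gas phase. Likewise, with B3LYP-D3(BJ)/def2-SVP as the reference, M06-2X/6-311+G(d,p)//B3LYP-D3(BJ)/def2-SVP gives a barrier, counted from the separated molecules, that is 2.3 kcal/mol higher, in electronic energy in the gas phase. In the same comparison, with B3LYP-D3(BJ)/def2-SVP as the reference, ωB97X-D/def2-SVP//B3LYP-D3(BJ)/def2-SVP gives a barrier, counted from the separated molecules, that is 1.6 kcal/mol higher, in electronic energy in the gas phase.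

The step leads to the bridged product. The path closes with a 10.2 kcal/mol reaction energy between the minima at the two ends of the path, in electronic energy at ωB97M-V/def2-TZVP//B3LYP-D3(BJ)/def2-SVP in the gas phase. The calculation also holds a 12.3 kcal/mol reaction energy between the minima at the two ends of the path, in electronic energy at B3LYP-D3(BJ)/def2-SVP in the gas phase. The step has a 3.6 kcal/mol reaction energy between the separate, relaxed molecules of the two sides, in electronic energy at ωB97M-V/def2-TZVP//B3LYP-D3(BJ)/def2-SVP in the gas phase. The blind forecast of -21.0 kcal/mol for the reaction energy in electronic energy between the separate, relaxed molecules of the two sides at ωB97M-V/def2-TZVP//B3LYP-D3(BJ)/def2-SVP in the gas phase proved 24.6 kcal/mol too low.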